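In `c1ccc([C@@H:8]2[CH:7]=[CH:6][O:3]2)nc1>>c1ccc(/[CH:8]=[CH:7]\[CH:6]=[O:3])nc1`, the one bond to be broken is O3-C8. As drawn, from left to right, this step is a four-electron ring opening of a 2H-oxete.

The reactant `[CH:6]1=[CH:7][C@@H:8](c2ccccn2)[O:3]1` is a single molecule built on a four-membered ring of three carbons and one oxygen. Within that ring, O3 is bonded to C6 and to C8, and a double bond joins C6 and C7. C6 and C7 each carry one hydrogen and nothing else beyond their ring bonds. C8 is the one saturated ring carbon and a stereocentre as drawn: besides its bonds to O3 and C7, it carries one hydrogen and a pyridine ring. That pyridine ring is attached through the carbon next to its nitrogen, which places the nitrogen two bonds from C8.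

The ring opens at one place. O3-C8 breaks. C6-O3 rises to a double bond. C7-C8 rises to a double bond. C6-C7 drops to a single bond. No atom enters or leaves, and each hydrogen stays on its carbon, making the two drawn molecules isomers. None of the bonds of the pyridine ring changes between the two drawings.

The product `[O:3]=[CH:6]/[CH:7]=[CH:8]\c1ccccn1` is an open chain. C6 is now an aldehyde carbon, with a hydrogen and a double bond to O3. C7 and C8 form a new alkene and bear one hydrogen each, and C8 keeps the pyridine ring but is no longer a stereocentre. As drawn, the pyridine ring and C6 stand on the same side of that alkene.

The geometries come from B3LYP-D3(BJ)/def2-SVP; the barriers, electronic energies in the gas phase, count from the reactant at its lowest located minimum. At B3LYP/def2-SVP this step's barrier is 28.1 kcal/mol, at B3LYP-D3(BJ)/def2-SVP 27.5 kcal/mol: a move by -0.6 kcal/mol. The 206 steps of its class computed alike show -0.5 kcal/mol in the median for that change, eight of ten between -0.9 kcal/mol and 0.0 kcal/mol: this step lies inside that span. Between B3LYP/def2-SVP and B3LYP-D3(BJ)/def2-SVP the class's median move is small, -0.5 kcal/mol: on a next step of this class computed alike it is the allowance that counts: 0.5 kcal/mol around the barrier at B3LYP/def2-SVP with the median added, as in eight of ten or more of these steps. On this step itself 28.1 kcal/mol with the median added gives 27.6 kcal/mol, 0.1 kcal/mol from the 27.5 kcal/mol at B3LYP-D3(BJ)/def2-SVP: within that allowance.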